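`C[B:3](C)[CH2:6]/[CH:7]=[CH:8]/c1cccc(Cl)c1`

B3-C8 and B3-C6 are the two bonds you have to watch in this reaction: `C[B:3](C)[CH2:6]/[CH:7]=[CH:8]/c1cccc(Cl)c1>>C[B:3](C)[C@H:8](c1cccc(Cl)c1)[CH:7]=[CH2:6]`. The step drawn here, read from left to right, is a 1,3-borotropic shift of an allylboron compound.

What do you have on the left? The reactant `C[B:3](C)[CH2:6]/[CH:7]=[CH:8]/c1cccc(Cl)c1` is a neutral molecule built around a chain of three carbons, C6, C7 and C8. At one end of that chain stands boron, B3, which carries two methyl groups and is bonded to C6. C6 is a methylene carbon, joined to B3 and to C7. C7 and C8 share a double bond, drawn trans, with C6 on one of its carbons and an aromatic ring on the other. C7 bears one hydrogen. C8 bears one hydrogen and a phenyl ring with a chlorine atom at a meta position.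

And on the right? The product `[CH2:6]=[CH:7][C@H:8]([B:3](C)C)c1cccc(Cl)c1` is an isomer of the reactant, and again you find no formal charge anywhere. B3 now stands on C8. C8 therefore carries four different groups, namely the boron with its two methyl groups, the chlorophenyl ring, a hydrogen and C7, and the product is drawn with one defined configuration at that carbon. C7 and C6 make up a vinyl group, with C6 as its methylene end.

Which bonds change, then? B3-C8 forms and B3-C6 breaks. C6-C7 rises to a double bond, and C7-C8 drops to a single bond. Does anything enter or leave? Nothing does: you count the same atoms on both sides.

Now look at what stays put, and you will see what the reacting atoms carry throughout. Boron has three carbon neighbours on each side of the arrow, and two of them are always the methyl groups. The chlorophenyl ring stays on C8, and C6 keeps its two hydrogens. So the boron starts on the carbon with no ring attached and ends on the carbon that bears the ring.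

Counted from the minimum at the reactant end of the path, the energies are electronic, at B3LYP-D3(BJ)/def2-SVP in the gas phase; how far a bond has come is measured by the share made of its change in Wiberg bond order from end to end of the path. This step's barrier is 16.1 kcal/mol and its reaction energy +5.6 kcal/mol. The saddle point in numbers: B3-C8 1.77 Å (bond order 0.62) and B3-C6 1.96 Å (bond order 0.47). 60%: so far, on the mean, the two forming and breaking bonds have come at the saddle point; over 135 steps of the class, computed alike, the median is 54%, and the middle eight tenths run from 49% to 59%: this step lies at the upper edge of that span, within a point of its end. Cut in two at their median reaction energy, +4.5 kcal/mol, these steps part so: the less uphill half has its saddle points at a median of 52%, the other half at 54%: 2 points apart, the less uphill half the less far along, but step by step the tie is weak (a correlation of +0.49 between reaction energy and progress; under +0.50): in this class the two halves do not part clearly; this step is of the more uphill half. Beside two other classes computed alike, from the most downhill on, each with its median reaction energy and the median of how far the bonds have come at its saddle points: a 1,5-electrocyclisation of a C-vinyl azomethine ylide, 95 steps: -40.9 kcal/mol, 31%; a hetero-Diels-Alder reaction of a diene with a heterodienophile, 617 steps: -15.4 kcal/mol, 43%; this step's class, 135 steps: +4.5 kcal/mol, 54%. Within 5 points of the median of this step's class: there lie eight of ten or more of its steps, and so much a next step of the class has to allow for.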